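Notes to self, starting from the drawing: `c1coc(/[CH:7]=[CH:5]/[O:8][CH2:2][C:6]#[CH:4])c1>>c1coc([C@@H:7]([CH:4]=[C:6]=[CH2:2])[CH:5]=[O:8])c1`. On the left, C7 carries the furan ring and is double-bonded to C5. C5 carries O8, and O8 is tied to the methylene C2. C2 sits on C6, which is triple-bonded to the terminal C4. On the right, C7 carries the furan ring, the aldehyde carbon C5 and the allene end C4. The chain C7, C5, O8, C2, C6, C4 holds six atoms, and the new bond joins its two ends. C7-C4 forms and O8-C2 breaks. C5-O8 rises to a double bond, C2-C6 rises to a double bond, C6-C4 drops from a triple to a double bond, and C7-C5 drops to a single bond.

The step drawn here, read from left to right, is a propargyl Claisen-type [3,3]-sigmatropic rearrangement to an allene.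

From the structures one would expect the six atoms to cycle in a single concerted event. The forecaster reasoned that no intermediate would form, so the path should run in one stage. The forecaster thought C4 would be the poorest partner for bond formation among the six atoms, so the new bond should be slow to close. The forecaster reasoned that O8 would pull electron density toward the incipient carbonyl and would lengthen the bond to C2 early. It concluded that O8-C2 would change before C7-C4 along the path. The forecaster argued that the less flexible alkyne and the cumulated allene would push the barrier up, and that the furan on C7 would pull it back somewhat. It judged that a moderate energy release on forming the aldehyde would put the transition state midway between the two ends.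

On to the calculation. Unless something else is named, an energy here is an electronic energy at B3LYP-D3(BJ)/def2-SVP in the gas phase, and a barrier is counted from the minimum at the reactant end of the path. By bond order is meant the Wiberg bond order in the IAO basis, by charge the IAO charge. As for the overall shape of the path, the blind forecast that the path would run in one stage holds: the path has a single stage.

The pair to watch is C7-C4 and O8-C2: 2% into the stretch of the path in which the bonds change, the electronic energy at B3LYP-D3(BJ)/def2-SVP in the gas phase stands at 15.1 kcal/mol above the minimum at the reactant end of the path; C7-C4 is 2.64 Å long (bond order 0.04), O8-C2 is 1.47 Å long (0.88).

Where does the transition state lie? The transition state comes at 38% of the stretch of the path in which the bonds change. The blind forecast that the transition state would be central holds: judged by how far the bond changes have come at the transition state, 40% on average (under 40% early, over 60% late), the transition state is central; the per cent of the stretch says where it lies on the way, which is another measure.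

How high is it? The calculation gives a barrier of 31.9 kcal/mol in electronic energy above the minimum at the reactant end of the path at ωB97M-V/def2-TZVP//B3LYP-D3(BJ)/def2-SVP in the gas phase. Next comes a barrier of 26.7 kcal/mol in electronic energy above the minimum at the reactant end of the path at B3LYP-D3(BJ)/def2-SVP in the gas phase. The blind forecast of 30.0 kcal/mol for the barrier in electronic energy above the minimum at the reactant end of the path at B3LYP-D3(BJ)/def2-SVP in the gas phase came out 3.3 kcal/mol too high.

How do O8-C2 and C7-C4 stand at the transition state? At the transition state, O8-C2 is further along than C7-C4. And the sequence of those two bonds along the path? The blind forecast that O8-C2 would change before C7-C4 along the path has the numbers leaning in its favour: they put O8-C2 ahead, though not by enough on every measure for a firm call.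

Now C7-C4 and O8-C2 again: 48% into the stretch of the path in which the bonds change, the electronic energy at B3LYP-D3(BJ)/def2-SVP in the gas phase stands at 25.4 kcal/mol above the minimum at the reactant end of the path; C7-C4 is 2.19 Å long (bond order 0.39), O8-C2 is 2.00 Å long (0.31).

The point at 48% of that stretch is not the path's end: its energy stands 42.8 kcal/mol above the minimum at the product end of the path. The step has a reaction energy in electronic energy between the minima at the two ends of the path at B3LYP-D3(BJ)/def2-SVP in the gas phase that comes to -17.4 kcal/mol.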